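Notes to self on the ring closure `C[C:5](C)=[CH:9][N:7]=[C:4]=N>>[H]/N=[C:4]1/[N:7]=[CH:9][C:5]1(C)C`. What the forecaster could see: the two structures, the list of bonds that change, the method and the medium, and the questions asked. What it could not see: any number of the calculation, so no energy, no length, no bond order.

Reading the structures myself. The reactant `C[C:5](C)=[CH:9][N:7]=[C:4]=N` is an open chain. C5 carries two methyl groups and is double-bonded to C9. C9 is joined to N7, and N7 is double-bonded to C4, which holds a second double bond to a terminal nitrogen. In the product `[H]/N=[C:4]1/[N:7]=[CH:9][C:5]1(C)C` the C5-C4 bond forms, and C5, C9, N7 and C4 make a ring of four atoms. C5-C9 drops to a single bond, C9-N7 rises to a double bond, and N7-C4 drops to a single bond. The outer nitrogen keeps its double bond to C4 and now hangs outside the ring.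

Now the forecast. The forecaster reasoned that closing a ring of four atoms and bending the chain into a tight geometry would be costly. It reasoned that the conjugation of the chain would be given up as well. Against this, the forecaster thought that C4 would act as an electrophilic centre, and that the two methyl groups would make C5 a willing partner for it. This polar help was expected to bring the barrier down relative to a plain hydrocarbon closure. The forecaster held that the second pi system of the cumulene could take part, and that this would ease the geometric demands. Its barrier guess came from weighing these costs against that help. On the geometry, the forecaster argued that the product-like shape would have to be assembled before the new bond pays anything back. The forming bond should therefore be rather short for a cyclization, and the transition state should lie toward the product side.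

Then the calculation. The reacting atoms form a ring of four atoms at the saddle point, the path has a single stage, and the saddle point has a single imaginary frequency of 642i cm-1. The calculation gives C5-C4 measuring 2.06 Å at the transition state, against C5-C4 measuring 1.56 Å at the product end of the path. A convention for what comes next: by bond order is meant the Wiberg bond order in the IAO basis, by charge the IAO charge, at B3LYP-D3(BJ)/def2-SVP. For the new bond the calculation gives a C5-C4 bond order of 0.45 at the transition state, and C5-C4 stands at 45% of its change in bond order. The other three ring bonds show a C5-C9 bond order of 1.30, a C9-N7 bond order of 1.45 and an N7-C4 bond order of 1.35. On the polar question, the calculation gives C5 with a charge of 0.02 e at the reactant end of the path and C4 with a charge of 0.33 e. At the saddle point it gives C5 with a charge of -0.06 e at the transition state and C4 with a charge of 0.29 e.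

How high is the climb? The convention: barriers are counted from the minimum at the reactant end of the path; unless something else is named they are given in electronic energy, in the gas phase, at ωB97M-V/def2-TZVP//B3LYP-D3(BJ)/def2-SVP. By the calculation, the same saddle point gives a barrier in electronic energy above the minimum at the reactant end of the path in the gas phase of 47.4 kcal/mol at B3LYP-D3(BJ)/def2-SVP, 46.4 kcal/mol at M06-2X/def2-TZVP and 43.3 kcal/mol at ωB97M-V/def2-TZVP. Across the whole step the calculation gives a reaction energy of 10.3 kcal/mol in electronic energy between the minima at the two ends of the path at ωB97M-V/def2-TZVP//B3LYP-D3(BJ)/def2-SVP in the gas phase.

The verdicts, item by item. On the length of the forming bond: the blind forecast of 2.02 Å for C5-C4 at the transition state came out 0.04 Å too short, which counts as a hit. On where the saddle point sits along the path: the blind forecast that the transition state would be late does not hold: the transition state is central. On the height: the blind forecast of 32.0 kcal/mol for the barrier in electronic energy above the minimum at the reactant end of the path at ωB97M-V/def2-TZVP//B3LYP-D3(BJ)/def2-SVP in the gas phase came out 11.3 kcal/mol too low.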